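Notes to self on `C/[CH:5]=[CH:3]/[CH:8]=[CH2:2].C1CC1[CH:4]=[O:7]>>C[C@H:5]1[CH:3]=[CH:8][CH2:2][C@H:4](C2CC2)[O:7]1`. Start with what sits where. In `C/[CH:5]=[CH:3]/[CH:8]=[CH2:2]` the reacting carbons run C5, C3, C8, C2 along the chain. C5 bears a methyl group; C2 is an unsubstituted methylene end. In `C1CC1[CH:4]=[O:7]` the carbonyl carbon C4 bears a cyclopropyl ring and one hydrogen, and O7 is the carbonyl oxygen, bonded to C4 alone.

Now the bookkeeping toward `C[C@H:5]1[CH:3]=[CH:8][CH2:2][C@H:4](C2CC2)[O:7]1`. C2-C4 forms and C5-O7 forms, so two new bonds tie the chain ends to the carbonyl group. C2-C8 drops to a single bond, C3-C5 drops to a single bond, and C4-O7 drops to a single bond. C8-C3 rises to a double bond. The product as drawn is a ring of five carbons and one oxygen, with the methyl group on C5 and the cyclopropyl ring on C4, both next to O7.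

At the saddle point the reacting atoms form a ring of six atoms, and the approach is exo. The saddle point and the minima on both sides were optimised at B3LYP-D3(BJ)/def2-SVP in the gas phase. Every other level below is a single point on those geometries.

Questions I want answered for later. How high is the barrier? How does the number differ when the same set of structures is re-evaluated at another level? And what happens to the reaction energy?

Convention before any energy: barriers are counted from the separated molecules; unless something else is named they are given in electronic energy, in the gas phase, at B3LYP-D3(BJ)/def2-SVP.

Shifts come ahead of absolute values, starting with the level that keeps the exchange-correlation part and swaps the basis set. For that swap, going from B3LYP-D3(BJ)/def2-SVP to B3LYP-D3(BJ)/6-31G(d)//B3LYP-D3(BJ)/def2-SVP, in electronic energy in the gas phase, moves the barrier, counted from the separated molecules, by 0.3 kcal/mol, which counts as about the same. Next in line, going from B3LYP-D3(BJ)/def2-SVP to M06-2X/6-31G(d)//B3LYP-D3(BJ)/def2-SVP, in electronic energy in the gas phase, raises the barrier, counted from the separated molecules, by 2.2 kcal/mol. For the remaining level, going from B3LYP-D3(BJ)/def2-SVP to ωB97X-D/def2-TZVP//B3LYP-D3(BJ)/def2-SVP, in electronic energy in the gas phase, raises the barrier, counted from the separated molecules, by 5.6 kcal/mol.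

Then the barriers themselves, in the same order of levels. Written out in a row, the barrier in electronic energy above the separated molecules in the gas phase, always with the saddle point and the minima on both sides as optimised at B3LYP-D3(BJ)/def2-SVP, comes to 22.6 kcal/mol at B3LYP-D3(BJ)/def2-SVP, 22.3 kcal/mol at B3LYP-D3(BJ)/6-31G(d), 24.8 kcal/mol at M06-2X/6-31G(d) and 28.2 kcal/mol at ωB97X-D/def2-TZVP.

Reaction energies get a paragraph of their own, same order again. The geometry's own level yields a reaction energy in electronic energy between the separate, relaxed molecules of the two sides at B3LYP-D3(BJ)/def2-SVP in the gas phase that comes to -22.2 kcal/mol. With the other basis set the calculation has a reaction energy in electronic energy between the separate, relaxed molecules of the two sides at B3LYP-D3(BJ)/6-31G(d)//B3LYP-D3(BJ)/def2-SVP in the gas phase that comes to -21.8 kcal/mol. The third entry is a reaction energy in electronic energy between the separate, relaxed molecules of the two sides at M06-2X/6-31G(d)//B3LYP-D3(BJ)/def2-SVP in the gas phase that comes to -28.7 kcal/mol. The fourth entry is a reaction energy in electronic energy between the separate, relaxed molecules of the two sides at ωB97X-D/def2-TZVP//B3LYP-D3(BJ)/def2-SVP in the gas phase that comes to -22.7 kcal/mol.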